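Let us start by drawing one member in full, labels and all, and asking which groups sit where: `FC(F)(F)[C:7]#[N+:9][S-:2].C1COC([C:4]#[N:6])O1>>FC(F)(F)[c:7]1[n:9][s:2][c:4](C2OCCO2)[n:6]1`. On the left stands `FC(F)(F)[C:7]#[N+:9][S-:2]`, where C7 is bonded to N9 and N9 to S2, with a formal positive charge on N9 and a formal negative charge on S2. C7 carries the trifluoromethyl group. Its partner is `C1COC([C:4]#[N:6])O1`, where C4 is bonded to N6 and also carries a 1,3-dioxolan-2-yl group, attached through the ring carbon between the two oxygens. That partner stays the same in all five members.

What do the members share? Two bonds form, C7-N6 and S2-C4, in the same step, and the two molecules end up as `FC(F)(F)c1nsc(C2OCCO2)n1`. The new ring of that product has five atoms: two carbons, two nitrogens and one sulfur. Every member builds this ring.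

What differs sits on C7, directly on a carbon that takes up a new bond. Let us write the other four reactants beneath the first: `COC(=O)C[C:7]#[N+:9][S-:2]`, `CCC[C:7]#[N+:9][S-:2]`, `COC[C:7]#[N+:9][S-:2]` and `[S-:2][N+:9]#[C:7]C1OCCO1`. In the (methoxycarbonyl)methyl member a methylene stands between C7 and the ester group. In the propyl member C7 bears a chain of three carbons. In the methoxymethyl member a methylene stands on C7 again, this time with the oxygen of the methoxy group bonded to it. In the 1,3-dioxolan-2-yl member C7 bears the same group as C4, and the product `C1COC(c2nsc(C3OCCO3)n2)O1` carries that group on both ring carbons.

We can sort the five by the atom bonded to C7. That atom is carbon in every member, and what differs is what it carries. In the propyl and (methoxycarbonyl)methyl members it carries one further carbon and two hydrogens. In the methoxymethyl member it carries one oxygen and two hydrogens. In the 1,3-dioxolan-2-yl member it carries two oxygens and one hydrogen. In the trifluoromethyl member it carries three fluorines.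

That leaves two open questions on the board. How high is the barrier in each member? And which other quantity changes from member to member along with it?

Let us fix the convention for the energies now: what follows is electronic energy at ωB97M-V/def2-TZVP on geometries from B3LYP-D3(BJ)/def2-SVP in the gas phase, with each barrier counted from the separated molecules, wherever nothing else is named. We begin with the two members at the top of our list. The barrier in electronic energy above the separated molecules at ωB97M-V/def2-TZVP//B3LYP-D3(BJ)/def2-SVP in the gas phase for the trifluoromethyl member, 3.9 kcal/mol, and that for the (methoxycarbonyl)methyl member, 3.3 kcal/mol, are about the same. Next we set two further members side by side. The barrier in electronic energy above the separated molecules at ωB97M-V/def2-TZVP//B3LYP-D3(BJ)/def2-SVP in the gas phase for the propyl member, 4.3 kcal/mol, and that for the methoxymethyl member, 3.7 kcal/mol, are about the same. The remaining entry on the board is a barrier of 2.3 kcal/mol in electronic energy above the separated molecules at ωB97M-V/def2-TZVP//B3LYP-D3(BJ)/def2-SVP in the gas phase for the 1,3-dioxolan-2-yl member. Those five values cover a range of 2.0 kcal/mol between the lowest and the highest value of the barrier in electronic energy above the separated molecules at ωB97M-V/def2-TZVP//B3LYP-D3(BJ)/def2-SVP in the gas phase in the series.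

Now we take the other quantities one at a time, each in its own column beside the barriers. The first column is the reaction energy. How does it run across the five? In rising order of the reaction energy in electronic energy between the separate, relaxed molecules of the two sides at ωB97M-V/def2-TZVP//B3LYP-D3(BJ)/def2-SVP in the gas phase: the trifluoromethyl member, -69.5 kcal/mol; the 1,3-dioxolan-2-yl member, -63.6 kcal/mol, and the (methoxycarbonyl)methyl member, -63.0 kcal/mol, about the same; the methoxymethyl member, -60.5 kcal/mol; the propyl member, -58.8 kcal/mol.

We move next to the saddle point itself, and we write a definition on the board: by bond order is meant the Wiberg bond order in the IAO basis, by charge the IAO charge, at B3LYP-D3(BJ)/def2-SVP. How far have the new bonds come there? The transition state is early in all five members. What length does the new carbon-nitrogen bond have in each member? In rising order of the length of C7-N6 at the transition state: the trifluoromethyl member, 2.15 Å, and the (methoxycarbonyl)methyl member, 2.17 Å, and the methoxymethyl member, 2.18 Å, and the propyl member, 2.18 Å, about the same; the 1,3-dioxolan-2-yl member, 2.22 Å.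

Now the second new bond, the one to sulfur, which gets a column of its own. The calculation has S2-C4 at 2.71 Å at the transition state of the trifluoromethyl member and S2-C4 at 2.56 Å at the transition state of the (methoxycarbonyl)methyl member. For the other three we write down S2-C4 at 2.53 Å at the transition state of the methoxymethyl member, S2-C4 at 2.53 Å at the transition state of the 1,3-dioxolan-2-yl member and S2-C4 at 2.51 Å at the transition state of the propyl member.

We stay with the trifluoromethyl member for a moment and ask how its two new bonds compare in bond order. C7-N6 stands at 18% of its change in bond order at the transition state of the trifluoromethyl member, and S2-C4 stands at 17% of its change in bond order. Put as a single statement, at the transition state of the trifluoromethyl member, C7-N6 and S2-C4 are about equally far along.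

The last columns are charges, one atom at a time. What does N6 carry as it meets C7? In rising order of the charge on N6 at the transition state: the 1,3-dioxolan-2-yl member, -0.30 e, and the propyl member, -0.30 e, and the (methoxycarbonyl)methyl member, -0.29 e, and the methoxymethyl member, -0.29 e, about the same; the trifluoromethyl member, -0.24 e. And what of C7, the atom that bears the varied group? Here we note 0.11 e on C7 at the transition state of the trifluoromethyl member, 0.15 e on C7 at the transition state of the 1,3-dioxolan-2-yl member and 0.17 e on C7 at the transition state of the methoxymethyl member. Beside these go 0.20 e on C7 at the transition state of the propyl member and 0.21 e on C7 at the transition state of the (methoxycarbonyl)methyl member.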